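`CC[C@@H:7]1[CH:6]=[CH:8][CH:3]=[CH:1]1>>CC[C:7]1=[CH:6][CH:8]=[CH:3][CH2:1]1`

`COC(=O)[C@H:7]1[CH:6]=[CH:8][CH:3]=[CH:1]1>>COC(=O)[C:7]1=[CH:6][CH:8]=[CH:3][CH2:1]1`

Each of the two reactions drawn here, read from left to right, is a [1,5]-sigmatropic hydrogen shift.

Both reactions start from a cyclopentadiene: a five-membered carbon ring with double bonds C6-C8 and C3-C1, whose one saturated ring atom, C7, carries the hydrogen H7 and a substituent. In both, the H7-C1 bond forms and the H7-C7 bond breaks, and H7 passes from C7 to its ring neighbour C1. In the same step, C7-C6 rises to a double bond and C8-C3 rises to a double bond; C6-C8 drops to a single bond and C3-C1 drops to a single bond. The one group that differs is the substituent: an ethyl group in the ethyl member, a methyl ester group in the methoxycarbonyl member. It sits directly on C7, the atom whose bond to H7 breaks. Each product is again a cyclopentadiene, now with that group on the double-bond carbon C7 and with C1 as the saturated ring atom bearing H7.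

Which barrier is the lower is said only for gaps over 1.0 kcal/mol; the barriers are told at B3LYP-D3(BJ)/def2-SVP, in the gas phase, all of them; the geometries come from B3LYP-D3(BJ)/def2-SVP for both kinds of energy, the harmonic frequencies from the same level; the two barriers have one kind of zero: the reactant at its lowest located minimum; a zero-point-corrected energy holds the electronic energy and the zero-point energy of the harmonic vibrations.

The ethyl member's barrier stands at 24.6 kcal/mol and the methoxycarbonyl member's at 21.2 kcal/mol in electronic energy, a gap of 3.4 kcal/mol with the methoxycarbonyl member as the lower.

The ethyl member comes to a barrier of 22.3 kcal/mol in the zero-point-corrected energy, the methoxycarbonyl member to one of 19.1 kcal/mol; the gap is 3.2 kcal/mol, and the lower barrier is the methoxycarbonyl member's.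

The barriers move by -2.3 kcal/mol for the ethyl member and by -2.1 kcal/mol for the methoxycarbonyl member between electronic energy and the zero-point-corrected energy; the methoxycarbonyl member's barrier less the ethyl member's makes a gap of -3.4 kcal/mol before the change and of -3.2 kcal/mol after, a move of 0.2 kcal/mol.

For the 146 pairs counted in this class, which 105 reactions make up, by size, the median move is 3.0 kcal/mol for a barrier and 0.1 kcal/mol for a gap, and eight gaps of ten move by 0.2 kcal/mol or less; of the 58 pairs whose gap is called in electronic energy, the order is kept in the zero-point-corrected energy by 56, turned round by none and too close to call for 2; this pair is one of those counted.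

When a further pair of the class is taken up, the gap in electronic energy stands for the gap in the zero-point-corrected energy, give or take 0.2 kcal/mol in eight cases of ten; against a gap's 0.1 kcal/mol, a barrier's own median move is 3.0 kcal/mol: twice as much or more; these numbers are on the change of the kind of energy alone, not on how true the harmonic treatment is.

For this pair the gap's move is 0.2 kcal/mol: within the 0.2 kcal/mol of eight in ten; the methoxycarbonyl member has the lower barrier in electronic energy and in the zero-point-corrected energy alike: the order holds.

How often such an estimate holds was counted on some computed cases of the class; for further cases it may hold less often.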